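In `C/[N+:6]([CH2-:8])=[CH:2]/C#N.CO[C:7](C)=[CH2:9]>>CO[C@:7]1(C)[CH2:8][N:6](C)[C@@H:2](C#N)[CH2:9]1`, a cyano group and one hydrogen sit on C2, a methyl group sits on N6, two hydrogens sit on C8, a methoxy group and a methyl group sit on C7, and two hydrogens sit on C9. As drawn, from left to right, this step is a 1,3-dipolar cycloaddition of an azomethine ylide to an alkene.

The ylide `[CH2-:8]/[N+:6](C)=[CH:2]\C#N` is built on the three-atom unit C2, N6 and C8. N6 stands in the middle of this unit and carries the formal positive charge. It is drawn with a double bond to C2 and a single bond to C8, and C8 is a methylene end that carries the formal negative charge. The alkene `[CH2:9]=[C:7](C)OC` has its double bond between C7 and C9. C7 holds both substituents, with the oxygen of the methoxy group attached directly to it, while C9 is a bare methylene end.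

Each end of the ylide meets one end of the alkene, and two bonds form. C2-C9 joins the carbon bearing the cyano group to the methylene end of the alkene. C8-C7 joins the methylene end of the ylide to the carbon bearing the methoxy and methyl groups. C9-C7 and C2-N6 each drop to a single bond. The transition state of this step is exo. Endo and exo go by the alkene's methyl group here, and not by its ether group.

The product `CO[C@@:7]1(C)[CH2:9][C@H:2](C#N)[N:6](C)[CH2:8]1` is a five-membered ring of C2, C9, C7, C8 and N6 with no formal charges. Its ring nitrogen N6 bears the methyl group, C2 bears the cyano group and one hydrogen, and C7 is a quaternary carbon bearing the methoxy and methyl groups. C2 and C7 are both drawn as stereocentres.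

On geometries from B3LYP-D3(BJ)/def2-SVP throughout: electronic energies in the gas phase, with barriers from the separated molecules. This step's barrier reads 16.4 kcal/mol at B3LYP/def2-SVP and 6.8 kcal/mol at B3LYP-D3(BJ)/def2-SVP, a move by -9.6 kcal/mol. Of its class 61 steps are computed alike: for them that move has a median of -9.1 kcal/mol, and eight of ten lie between -10.1 kcal/mol and -7.9 kcal/mol: this step lies inside that span. What to allow for on a next step of this class computed alike: 1.2 kcal/mol around the barrier at B3LYP/def2-SVP with the class's median added, as in eight of ten or more of these steps. On this step itself 16.4 kcal/mol with the median added gives 7.3 kcal/mol, 0.5 kcal/mol from the 6.8 kcal/mol at B3LYP-D3(BJ)/def2-SVP: within that allowance; without the median added the miss is 9.6 kcal/mol; this step is one of the 61 steps counted.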